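`O=[C:10]1[C@H:2]2[CH:7]=[C:5](C(F)(F)F)[C@@H:1]([O:9]1)[C:4](c1cccs1)=[CH:11]2>>O=[C:10]=[O:9].FC(F)(F)[c:5]1[cH:7][cH:2][cH:11][c:4](-c2cccs2)[cH:1]1`

`O=[C:10]1[C@H:2]2[CH:7]=[C:5](F)[C@@H:1]([O:9]1)[C:4](c1cccs1)=[CH:11]2>>O=[C:10]=[O:9].F[c:5]1[cH:7][cH:2][cH:11][c:4](-c2cccs2)[cH:1]1`

The two reactions shown share their class: either one, taken from left to right as drawn, is a retro-Diels-Alder loss of carbon dioxide from the bicyclic adduct of a 2-pyrone and an alkyne.

The trifluoromethyl member and the fluoro member differ at one position, C5: it carries a trifluoromethyl group in the trifluoromethyl member and a fluorine atom in the fluoro member. On the left-hand side of each reaction stands one molecule, a bridged bicycle with C1 and C2 as its bridgeheads. Three bridges span them: C5 and C7 joined by a double bond, C4 and C11 joined by a double bond with a thiophene ring on C4, and the ester link of O9 and the carbonyl carbon C10. On the right-hand side stand two molecules: carbon dioxide, made of C10, O9 and the carbonyl oxygen, and a benzene ring made of C1, C2, C4, C5, C7 and C11. In both members C2-C10 and C1-O9 are gone, and no two atoms are joined on the right that were apart on the left. O9-C10 rises to a double bond. C2-C7, C2-C11, C5-C1 and C1-C4, drawn single on the left, become bonds of the benzene ring, and so do C7-C5 and C11-C4, drawn double there. The changed group stands on C5 on both sides. C5 itself is an end of C5-C1 and C7-C5, directly next to C1, the carbon that loses O9, and two bonds from C2, the carbon that loses C10. On the right the group stands on the benzene ring, with C1 between C5 and the thiophene-bearing C4.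

Lower means more negative or less positive, and a lower member is named only where the two differ by more than 1.0 kcal/mol; the level B3LYP-D3(BJ)/def2-SVP and electronic energy are common to the four reaction energies; for both members the reaction energy is taken between the separate, relaxed molecules of the two sides, right-hand side less left-hand side; reactants and products keep their gas-phase structures, and the solvent model is applied to these in a single-point calculation. The trifluoromethyl member has a reaction energy of -46.1 kcal/mol in the gas phase, the fluoro member one of -49.6 kcal/mol: the fluoro member is lower in reaction energy by 3.5 kcal/mol. The trifluoromethyl member's reaction energy in a conductor-like polarizable continuum model of acetonitrile amounts to -43.1 kcal/mol, the fluoro member's to -46.8 kcal/mol: a difference of 3.7 kcal/mol, and the fluoro member lies lower. Run the fluoro member's reaction forwards and the trifluoromethyl member's backwards, on paper: the energy of that exchange is the fluoro member's reaction energy less the trifluoromethyl member's. The step from the gas phase to the conductor-like model of acetonitrile changes the reaction energy of the trifluoromethyl member by +3.0 kcal/mol and that of the fluoro member by +2.8 kcal/mol; the difference between the two changes by 0.2 kcal/mol, from -3.5 kcal/mol to -3.7 kcal/mol. For 326 pairs from 245 reactions of the class, this change of medium shifts a reaction energy by 3.1 kcal/mol and the difference within a pair by 0.3 kcal/mol, median sizes; in eight pairs out of ten the difference changes by at most 0.5 kcal/mol; for the 247 pairs that can be ranked in the gas phase, the ranking in the conductor-like model of acetonitrile is the same in 234, reversed in none and too close to call in 13; this pair is part of that count. Looking ahead to the next pair of this class, the difference in the conductor-like model of acetonitrile can be put equal to the one in the gas phase, a rule that is off by 0.5 kcal/mol or less eight times out of ten; of the 247 ranked pairs the ranking survives in 234; one reaction energy alone shifts by 3.1 kcal/mol in the median, at least double the 0.3 kcal/mol of a difference; what is measured is the change of medium, not the error of the continuum model. Carried over unchanged, this pair's difference would be off by 0.2 kcal/mol, within the 0.5 kcal/mol allowed; the ranking is the same both times: the fluoro member lies lower in the gas phase and in the conductor-like model of acetonitrile.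

How often such an estimate holds was counted on some computed cases of the class; for further cases it may hold less often.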